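A: The step as drawn is `Cc1cn([C@@H]2O[C@@](CC2)(CO)[C:1]#[CH:5])c([nH]c1=O)=O.c1(ccc(F)cc1)C[N:8]=[N+:7]=[N-:2]>>[c:1]1([cH:5][n:8]([n:7][n:2]1)Cc1ccc(cc1)F)[C@@]1(O[C@H](CC1)n1cc(c(=O)[nH]c1=O)C)CO`. On the alkyne, C1 carries a ring carbon that also bears a hydroxymethyl group and the ring oxygen. C5, at the other end of the triple bond, carries a hydrogen and no other group.

B: And on the azide?

A: N8 carries the methylene of the fluorobenzyl group, N7 stands in the middle, and N2 is the terminal nitrogen, with no substituent.

B: Which bonds have to form?

A: C5-N8 forms, and C1-N2 forms. That closes a ring of C1, C5, N8, N7 and N2.

Read left to right, the step is a cycloaddition of an azide to a terminal alkyne that gives the 1,4-triazole.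

B: So the substituted alkyne carbon meets the bare azide terminus, and the hydrogen-bearing carbon meets the benzylated nitrogen. Do the two new bonds have one length at the saddle point, or do they differ?

A: C1-N2 at the saddle, 2.21 Å, is longer than C5-N8, 2.11 Å.

B: What do the same bonds look like in the product?

A: The product has C5-N8 of length 1.35 Å in the path's last minimum and C1-N2 at 1.36 Å at the path's end.

B: How high does the barrier lie, and where does the step finish?

A: Barriers count from the separated molecules, as gas-phase electronic energy. Both energies and geometries were computed with a neural network potential named OrbMol v2. The potential was built to copy ωB97M-V/def2-TZVPD. A small network taught on related steps at the potential's target DFT level corrected geometries and energies alike. The step has an activation barrier of 15.0 kcal/mol. Its balance is a -79.1 kcal/mol reaction energy between the isolated, relaxed molecules of the two sides. The barrier belongs to a single initial conformer.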